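What happens to the bonds when this ring gives up carbon monoxide, and how high is the barrier?

Start from the drawing: `N#Cc1ccc(-c2ccccc2[C:9]2=[CH:2][C:6](=[O:1])[C:4](=[O:7])[O:8]2)cc1>>N#Cc1ccc(-c2ccccc2[C:9]([CH:2]=[C:6]=[O:1])=[O:8])cc1.[C-:4]#[O+:7]`. As drawn, from left to right, this step is a loss of carbon monoxide from a furan-2,3-dione to an alpha-oxoketene.

The reactant holds a five-membered ring of four carbons and one oxygen. Its atoms run C9, C2, C6, C4, O8, and O8 closes the ring back onto C9. C9 carries a benzene ring. On the carbon ortho to C9, this ring bears a second benzene ring, which has a cyano group para to the link between the two. These two benzene rings and the cyano group stand outside the list of bonds that change. C2 carries one hydrogen and shares the ring's carbon-carbon double bond with C9. C6 is a carbonyl carbon with O1. C4 is its neighbour, a second carbonyl carbon with O7, and C4, O7 and O8 make up an ester group inside the ring.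

Two bonds break in this step, O8-C4 and C4-C6, and both belong to C4. C4 is then bonded to O7 alone: C4-O7 rises to a triple bond, and this pair stands as free carbon monoxide, drawn with a negative charge on C4 and a positive charge on O7. The other product is an open chain. O8-C9 rises to a double bond, so C9 is a ketone carbon that still bears its benzene ring. C2-C9 drops to a single bond and C6-C2 rises to a double bond, so C2 keeps its hydrogen and C6 now bears two double bonds, one to C2 and one to O1.

In this class one molecule passes through the saddle point; level, geometries and harmonic frequencies: B3LYP-D3(BJ)/def2-SVP, gas phase; both barriers count from the reactant at its lowest located minimum. Added here is the change in zero-point energy, the energy that a molecule's vibrations keep even at absolute zero. In electronic energy 27.4 kcal/mol, with zero-point energy 24.7 kcal/mol: this reaction's correction comes to -2.7 kcal/mol. In the 313 reactions counted for this class the median correction is -2.8 kcal/mol, four in five from -3.0 kcal/mol to -2.5 kcal/mol. For a further reaction of the class: its electronic barrier less 2.8 kcal/mol, margin 0.3 kcal/mol: enough in at least four of five counted reactions. For this reaction the median correction gives 24.6 kcal/mol, the computed barrier 24.7 kcal/mol: a gap of 0.1 kcal/mol, inside the margin.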